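`FC(F)(F)c1ccc([C@H:4]([F:1])[CH2:7][SiH3:3])cc1`

One thing separates the two substrates: the ring on C4. In `[F:1][C@H:4]([CH2:7][SiH3:3])c1ccc(C(F)(F)F)cc1` C4 carries a 4-(trifluoromethyl)phenyl group, and in `[F:1][C@H:4]([CH2:7][SiH3:3])c1ccccn1` it carries a 2-pyridyl group, with the ring nitrogen next to the carbon that joins C4. The rest is one shared chain: C4 bears F1, C4 is bonded to C7, and C7 is bonded to Si3, the silicon of the silyl group.

What must change can be read from the drawing, `FC(F)(F)c1ccc([C@H:4]([F:1])[CH2:7][SiH3:3])cc1>>[F:1][SiH3:3].FC(F)(F)c1ccc([CH:4]=[CH2:7])cc1`, and for the 2-pyridyl member from `c1ccc([C@H:4]([F:1])[CH2:7][SiH3:3])nc1>>[F:1][SiH3:3].c1ccc([CH:4]=[CH2:7])nc1`. F1 moves from C4 to Si3. Si3-F1 forms, while Si3-C7 and C4-F1 break, and C4-C7 rises to a double bond. The varied ring stands on C4, an atom that gives up a bond; C7 lies between C4 and Si3.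

A careful reader needs several things settled here. Does exchanging the ring alter the barrier at all, and by how much? Does it alter how far C4-F1 has come at the transition state? Does the charge on C4 differ between the members? Where does each reaction end?

The terms of every energy need stating: energies are given in electronic energy at ωB97M-V/def2-TZVP//B3LYP-D3(BJ)/def2-SVP in the gas phase, unless something else is named, and a barrier is counted from the reactant at its lowest located minimum. On the barrier itself, going from the 2-pyridyl member to the 4-(trifluoromethyl)phenyl member lowers the barrier in electronic energy above the reactant at its lowest located minimum at ωB97M-V/def2-TZVP//B3LYP-D3(BJ)/def2-SVP in the gas phase by 2.2 kcal/mol, from 32.9 kcal/mol to 30.7 kcal/mol.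

A barrier is one number per member. What has to be known next is the structure behind it, and progress and charge need defining: the charges are IAO charges and the bond orders are of Wiberg's kind, in the IAO basis, at B3LYP-D3(BJ)/def2-SVP.

The next bond to ask about is C4-F1, on the atom that carries the ring. How far has it gone in each member, set against Si3-C7? For the substrate with the trifluoromethyl group, C4-F1 is further along than Si3-C7 at the transition state of the 4-(trifluoromethyl)phenyl member. For the other, C4-F1 is further along than Si3-C7 at the transition state of the 2-pyridyl member.

Then there is Si3-F1, the one bond that forms, and there are the charges on the atoms that F1 leaves and reaches. Do the two rings set these apart, at C4 itself or anywhere along the chain? The two members are about the same in the share of its change in bond order that Si3-F1 has made, the share of its change in bond order that Si3-C7 has made, the share of its change in bond order that C4-F1 has made, the charge on Si3, the charge on C7, the charge on C4 and the charge on F1, all at the transition state.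

Where along the path does the saddle point stand? The transition state is central in both members.

The end of the step remains to be looked at. Both members release `F[SiH3]`, and what differs is the ring on the C4-C7 double bond. At the end of the step, the reaction energy in electronic energy between the separate, relaxed molecules of the two sides at ωB97M-V/def2-TZVP//B3LYP-D3(BJ)/def2-SVP in the gas phase for the 4-(trifluoromethyl)phenyl member, -15.0 kcal/mol, is lower than that for the 2-pyridyl member, -12.8 kcal/mol.

One check remains: does the order of the two barriers hang on the method? The barrier in electronic energy above the reactant at its lowest located minimum at B3LYP-D3(BJ)/def2-SVP in the gas phase for the 4-(trifluoromethyl)phenyl member, 32.5 kcal/mol, is lower than that for the 2-pyridyl member, 34.8 kcal/mol.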